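Which bonds have to change in `C[N:7]([C:2](OC1CC1)=[O:3])[Si:9](C)(C)C>>C/[N:7]=[C:2](\OC1CC1)[O:3][Si:9](C)(C)C`, and what sits at each of the atoms involved?

Si9-O3 has to be made and Si9-N7 has to be broken: that is one new bond to silicon and one lost. The step drawn here, read from left to right, is a 1,3-shift of a silyl group from nitrogen to oxygen.

Start with the reactant, a carbamate. N7 carries three groups: a methyl group, the trimethylsilyl group through Si9, and the carbonyl carbon C2. It bears no hydrogen. C2 also has three neighbours: N7, O3 through a double bond, and an oxygen that carries no label. That unlabelled oxygen ties C2 to a cyclopropyl group, a three-membered carbon ring that stands unchanged on both sides of the arrow. Si9 carries three methyl groups beside N7, and these stay on silicon. O3 starts with C2 as its one neighbour.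

N7, C2 and O3 form a chain of three atoms. Si9 stands on the nitrogen end of that chain in the reactant and on the oxygen end in the product.

In the product, O3 bears the trimethylsilyl group, and C2-O3 drops to a single bond. N7-C2 rises to a double bond, and N7 is left with its methyl group and C2. The cyclopropyloxy group stays on C2. Both molecules are neutral, no atom carries a formal charge, and no atom enters or leaves, so the two structures are isomers.

Electronic energies in the gas phase, barriers from the reactant at its lowest located minimum; both levels on geometries from B3LYP-D3(BJ)/def2-SVP.

Between B3LYP-D3(BJ)/def2-SVP and B3LYP-D3(BJ)/def2-TZVP this step's barrier moves by -0.7 kcal/mol: from 24.3 kcal/mol to 23.6 kcal/mol.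

In its class, 77 steps computed alike, the same change comes to -0.5 kcal/mol in the median and to between -0.9 kcal/mol and -0.1 kcal/mol in eight of ten: this step lies inside that span.

Add the class's median to a barrier at B3LYP-D3(BJ)/def2-SVP: in eight of ten or more of these steps the sum lay within 0.4 kcal/mol of the barrier at B3LYP-D3(BJ)/def2-TZVP; on a next step of the class allow for as much.

For this step the sum is 23.8 kcal/mol and the barrier at B3LYP-D3(BJ)/def2-TZVP 23.6 kcal/mol: 0.2 kcal/mol apart, within the allowance.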